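Begin at the reactant end of the path, before any bond has started to change: there are two separate molecules, `O=c1o[cH:2][c:9](C(F)(F)F)[cH:5][cH:8]1` and `O=[N+]([O-])c1ccc([C:4]#[CH:7])cc1`, and nothing yet joins them. The whole change reads `O=c1o[cH:2][c:9](C(F)(F)F)[cH:5][cH:8]1.O=[N+]([O-])c1ccc([C:4]#[CH:7])cc1>>O=C1O[C@H:2]2[C:9](C(F)(F)F)=[CH:5][C@@H:8]1[CH:7]=[C:4]2c1ccc([N+](=O)[O-])cc1`. The step drawn here, read from left to right, is a Diels-Alder reaction of a 2-pyrone with an alkyne.

The diene is the pyrone, a six-membered ring of five carbons and one oxygen. Going round it, one meets the carbonyl carbon, the ring oxygen, then C2, C9, C5 and C8, and C8 is bonded back to the carbonyl carbon. These four labelled atoms are the diene's carbons, with C2 and C8 as its termini. C2 bears a hydrogen and is bonded to the ring oxygen. C8 bears a hydrogen and is bonded to the carbonyl carbon. C5 bears a hydrogen. C9 bears the trifluoromethyl group, so that group stands on the carbon next to the terminus C2. The alkyne has two reacting atoms: C7, its terminal carbon, bears a hydrogen, and C4 bears a phenyl ring, which carries a nitro group para to C4.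

Two bonds form between the molecules. The new bond C8-C7 joins the carbon next to the carbonyl group to the terminal alkyne carbon. The new bond C2-C4 joins the carbon on the ring oxygen to the carbon that bears the phenyl ring. No atom leaves in this step. Written with localised bonds, the pyrone has double bonds at C9-C2 and C8-C5, and each of these drops to a single bond, while C5-C9 rises to a double bond. C7-C4, a triple bond in the alkyne, drops to a double bond.

At the product end, C2 and C8 are bridgeheads, each with a hydrogen and three ring bonds. Three bridges of two atoms link them: C9 and C5, C4 and C7, and the ring oxygen with the carbonyl carbon. The new six-membered carbon ring runs through C2, C9, C5, C8, C7 and C4. The trifluoromethyl group remains on C9, the phenyl ring remains on C4, and both of these carbons are bonded to C2.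

Energies are electronic, at B3LYP-D3(BJ)/def2-SVP in the gas phase, counted from the complex of the two partners; how far a bond has come means the share made of its change in Wiberg bond order between the path's two ends. 28.0 kcal/mol is the barrier, -27.9 kcal/mol the reaction energy. The saddle point has C8-C7 at 2.09 Å (bond order 0.41) and C2-C4 at 2.31 Å (bond order 0.28). There the two forming bonds have come 36% of their way on the mean; in its class, 157 steps computed alike, the median is 33% and eight of ten lie between 31% and 35%: this step lies at the upper edge of that span, within a point of its end. Up to a reaction energy of -31.9 kcal/mol, their median, these steps make up the more downhill half, with saddle points at a median of 32%; the other half at 34%: in this class the bonds have come less far at the saddle points of the more downhill steps; this step is of the less downhill half. Three classes, computed alike and ordered by their median reaction energies, each with that median and, behind it, the median of how far the bonds have come at its saddle points: 32 steps of the kind a 1,3-dipolar cycloaddition of a nitrile ylide to a nitrile: -57.0 kcal/mol, 23%; this step's own class, 157 steps: -31.9 kcal/mol, 33%; 37 steps of the kind a five-centre loss of nitrous acid from a nitroalkane: +18.9 kcal/mol, 61%. On a next step of this step's class allow for 2 points to either side of the class's median: eight of ten or more of its steps lie within that; less far the more downhill that next step is.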